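A: Here is our molecule, and we can start at its far end: `C[N:7](C)[C@@H:2]1[CH2:5][CH2:3][C@H:1]([NH:9]C(=O)CNC(=O)c2cccc(C(F)(F)F)c2)[CH2:8][C@@H:6]1[CH2:4]S(=O)(=O)c1ccccc1`

B: That end is a benzene ring with a trifluoromethyl group. From there a carbonyl leads to an amide nitrogen, then a methylene, then another carbonyl, and that carbonyl ends at N9, which is bonded to C1.

A: C1 lies in the carbocycle C2-C5-C3-C1-C8-C6, and those atoms are the moving part. C2 holds the dimethylamino group through N7, and C6 holds C4, a methylene bonded to the sulfur of a phenyl sulfone.

B: What is this ring doing?

A: No bond forms or breaks: this is a cyclohexane ring moving out of its chair.

B: Which chair does it start from?

A: The chair is the one in which N7 on C2 is axial, N9 on C1 is equatorial and C4 on C6 is equatorial.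

B: Where do the geometries come from?

A: OrbMol v2 (a neural network potential) supplied both geometries and energies.

B: The forecast drew on the drawing and the motion alone.

A: The forecaster took the bare ring as the baseline and reasoned that the substituents would shift both the barrier and the end energy. It judged the starting chair not fully relaxed, with the dimethylamino group on C2 pressed against ring hydrogens and gauche to the sulfonylmethyl arm on C6. Leaving the chair, it reasoned, would let N7 tilt outward and release part of that strain, pulling both values under those of the parent ring. It thought the squeezed torsion around C2-C6 and the crowding of the vicinal groups would limit the drop in the barrier. It also saw that a boat-like form could bring N9 and N7 toward the same side of the ring, letting the amide hydrogen on N9 bond to the lone pair on N7 and stabilise the end point. It therefore placed both values a little under those of the parent ring.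

B: What did the calculation find at the ends of the step?

A: From the chair the ring goes over to a boat-like form.

B: How does the ring's pucker change along the way?

A: The ring's puckering amplitude goes from 0.63 Å in the chair to 0.65 Å in the transition structure and to 0.79 Å in the boat-like form.

B: Values are gas-phase electronic energy, measured from the first minimum, unless noted. The path opens with a climb of 13.3 kcal/mol in electronic energy to the saddle point. The barrier is that of a single initial conformer.

A: How did the forecast do on that?

B: For the barrier in electronic energy the forecast came to 9.5 kcal/mol, 3.8 kcal/mol too low. Beside it stands 13.9 kcal/mol as the free energy of activation at 298 K (low modes after Grimme).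

A: Where does the step finish?

B: The step ends 11.4 kcal/mol above its start in electronic energy.

A: And the forecast for that end?

B: On the end minus the start in electronic energy the forecaster said 4.0 kcal/mol, which is 7.4 kcal/mol too low. The free energy of the step at 298 K comes to 10.9 kcal/mol. The path also holds a return barrier of 1.9 kcal/mol in electronic energy.

A: What stands behind these energies?

B: The potential approximates ωB97M-V in def2-TZVPD.

A: Is our chair the lower one?

B: Whether this chair is the lower of the two was not computed.

A: And what of the opposite chair?

B: The step stops before the opposite chair, which was not computed.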